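Question: in `COC/[N:1]=[C:9](\C)[N:2](C)[C:6](C)=O>>COC[N:1](/[C:9](C)=[N:2]/C)[C:6](C)=O`, which bonds change, and how high is the barrier of this step?

N1 carries a methoxymethyl group through its methylene carbon and is joined to C9 by a double bond. C9 bears a methyl group and links N1 to N2. N2 carries a methyl group and an acetyl group, and C6 is the carbonyl carbon of that acetyl group, with a methyl group and a doubly bonded oxygen on it. So N1 has two neighbours in the reactant, N2 has three, and C9 is bonded to both nitrogens. The step drawn here, read from left to right, is a 1,3-shift of an acyl group between the two nitrogens of an amidine.

The acetyl group is the group that changes place, and it stays whole: C6 keeps its methyl group and its oxygen. C6-N2 breaks and C6-N1 forms in the same step. N2-C9 rises to a double bond, and C9-N1 drops to a single bond. None of the bonds to the methoxymethyl group, to the methyl group on C9 or to the methyl group on N2 changes. No formal charge and no ring is drawn on either side, so reactant and product are neutral open-chain isomers. New in the product is the acetyl group on N1, which now bears the methoxymethyl group, C9 and C6 through single bonds, while N2 bears its methyl group and a double bond to C9.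

Gas phase, electronic energies, barriers from the reactant at its lowest located minimum; the geometries come from B3LYP-D3(BJ)/def2-SVP. This step's barrier reads 27.5 kcal/mol at B3LYP/def2-SVP and 26.9 kcal/mol at B3LYP-D3(BJ)/def2-SVP, a move by -0.6 kcal/mol. The 68 steps of its class computed alike show -0.2 kcal/mol in the median for that change, eight of ten between -1.0 kcal/mol and +0.8 kcal/mol: this step lies inside that span. A small median move, -0.2 kcal/mol: what counts on a next step of this class computed alike is the allowance, 1.0 kcal/mol around the barrier at B3LYP/def2-SVP with the median added: it held in eight of ten or more of these steps. On this step itself 27.5 kcal/mol with the median added gives 27.3 kcal/mol, 0.4 kcal/mol from the 26.9 kcal/mol at B3LYP-D3(BJ)/def2-SVP: within that allowance; with nothing added the two barriers lie 0.6 kcal/mol apart; this step is one of the 68 steps counted.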